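The bonds to name in `CC[C@@:2]12O[C@@H:5]([CH:6]=[CH:3]1)[C:8](C(F)(F)F)=[C:4]2C(F)(F)F>>CC[c:2]1o[cH:5][cH:6][cH:3]1.FC(F)(F)[C:8]#[C:4]C(F)(F)F` are C2-C4 and C5-C8: both have to break, and the drawing asks for no new bond between atoms that start apart. Now read the left side with me. The oxygen bridges C2 and C5, C2 carries the ethyl group, and C4 and C8 each carry a trifluoromethyl group. What else changes in the drawing? C3-C6 drops to a single bond, while C2-C3 and C6-C5 each rise to a double bond, so the oxygen, C2, C3, C6 and C5 end up as a five-membered ring. C8-C4, drawn double on the left, is drawn triple on the right.

The step drawn here, read from left to right, is a retro-Diels-Alder loss of an alkyne from a 7-oxanorbornadiene to a furan.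

The saddle point and the minima on both sides were optimised at B3LYP-D3(BJ)/def2-SVP, and every other level you meet today is a single point on those geometries. Two questions are open. How high is the barrier at each level? And how far does each value stand from the value at the geometry's own level?

Barriers are counted from the reactant at its lowest located minimum; unless something else is named they are given in electronic energy, in the gas phase, at B3LYP-D3(BJ)/def2-SVP. The climb comes out as a 32.1 kcal/mol barrier in electronic energy above the reactant at its lowest located minimum at B3LYP-D3(BJ)/def2-SVP in the gas phase. For the two sides of the step, the calculation has a 25.5 kcal/mol reaction energy in electronic energy between the separate, relaxed molecules of the two sides at B3LYP-D3(BJ)/def2-SVP in the gas phase.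

Now keep the basis set and change the functional. The next entry is a 37.8 kcal/mol barrier in electronic energy above the reactant at its lowest located minimum at PBE0-D3(BJ)/def2-SVP//B3LYP-D3(BJ)/def2-SVP in the gas phase. Beside it stands a 33.8 kcal/mol reaction energy in electronic energy between the separate, relaxed molecules of the two sides at PBE0-D3(BJ)/def2-SVP//B3LYP-D3(BJ)/def2-SVP in the gas phase. In electronic energy in the gas phase, the change from B3LYP-D3(BJ)/def2-SVP to PBE0-D3(BJ)/def2-SVP//B3LYP-D3(BJ)/def2-SVP raises the barrier, counted from the reactant at its lowest located minimum, by 5.7 kcal/mol.

What comes with a new functional and a new basis set at once? You get a 34.3 kcal/mol barrier in electronic energy above the reactant at its lowest located minimum at M06-2X/6-311+G(d,p)//B3LYP-D3(BJ)/def2-SVP in the gas phase. And the two sides? They are separated by a 26.5 kcal/mol reaction energy in electronic energy between the separate, relaxed molecules of the two sides at M06-2X/6-311+G(d,p)//B3LYP-D3(BJ)/def2-SVP in the gas phase. In electronic energy in the gas phase, the change from B3LYP-D3(BJ)/def2-SVP to M06-2X/6-311+G(d,p)//B3LYP-D3(BJ)/def2-SVP raises the barrier, counted from the reactant at its lowest located minimum, by 2.2 kcal/mol.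

Next, take one functional through two basis sets, beginning with a 39.5 kcal/mol barrier in electronic energy above the reactant at its lowest located minimum at ωB97X-D/def2-SVP//B3LYP-D3(BJ)/def2-SVP in the gas phase. Its partner is a 30.6 kcal/mol reaction energy in electronic energy between the separate, relaxed molecules of the two sides at ωB97X-D/def2-SVP//B3LYP-D3(BJ)/def2-SVP in the gas phase. In electronic energy in the gas phase, the change from B3LYP-D3(BJ)/def2-SVP to ωB97X-D/def2-SVP//B3LYP-D3(BJ)/def2-SVP raises the barrier, counted from the reactant at its lowest located minimum, by 7.4 kcal/mol. Change the basis set, and you read a 36.8 kcal/mol barrier in electronic energy above the reactant at its lowest located minimum at ωB97X-D/def2-TZVP//B3LYP-D3(BJ)/def2-SVP in the gas phase. The two sides now stand apart by a 23.2 kcal/mol reaction energy in electronic energy between the separate, relaxed molecules of the two sides at ωB97X-D/def2-TZVP//B3LYP-D3(BJ)/def2-SVP in the gas phase. In electronic energy in the gas phase, the change from B3LYP-D3(BJ)/def2-SVP to ωB97X-D/def2-TZVP//B3LYP-D3(BJ)/def2-SVP raises the barrier, counted from the reactant at its lowest located minimum, by 4.7 kcal/mol.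

One entry remains, and what does it give? The calculation arrives at a 37.6 kcal/mol barrier in electronic energy above the reactant at its lowest located minimum at ωB97M-V/def2-TZVP//B3LYP-D3(BJ)/def2-SVP in the gas phase. With it goes a 27.0 kcal/mol reaction energy in electronic energy between the separate, relaxed molecules of the two sides at ωB97M-V/def2-TZVP//B3LYP-D3(BJ)/def2-SVP in the gas phase. In electronic energy in the gas phase, the change from B3LYP-D3(BJ)/def2-SVP to ωB97M-V/def2-TZVP//B3LYP-D3(BJ)/def2-SVP raises the barrier, counted from the reactant at its lowest located minimum, by 5.5 kcal/mol.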